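In `C[S-:2].C[S+:6](C)[CH3:4]>>C[S:2][CH3:4].C[S:6]C` the anionic sulfur S2 of `C[S-:2]` carries one methyl group, and the cationic sulfur S6 of `C[S+:6](C)[CH3:4]` carries three, one of which is the carbon C4. C4 bears only hydrogen atoms beside S6. Over the step S2-C4 forms and C4-S6 breaks, so that a methyl group passes from one sulfur to the other and both sides end as the same neutral molecule, `CSC`.

From the structures one would expect an easy backside displacement at C4. The forecaster reasoned that an unsubstituted methyl carbon should leave the approach of S2 open. It reasoned that a soft, polarizable sulfur nucleophile and a neutral, closed-shell leaving group should both keep the hill low. The forecaster mistakenly thought that spreading the charge over two sulfur atoms at the saddle point would be favourable in the continuum; in fact a polar medium stabilises the separated ions more than a saddle point at which their charges partly cancel. For the reaction energy, the forecaster argued that an anion and a cation would cancel into two neutral thioethers, and that a polar medium would damp this driving force while still leaving the products below the reactants.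

An energy needs a convention, and here barriers are counted from the separated molecules; the geometries were optimised in that medium too; unless something else is named they are given in electronic energy, in a conductor-like polarizable continuum model of acetonitrile, at ωB97M-V/def2-TZVP//B3LYP-D3(BJ)/ma-def2-SVP (with p functions on hydrogen). For the saddle point of the methyl transfer the calculation finds a barrier of 13.5 kcal/mol in electronic energy above the separated molecules at ωB97M-V/def2-TZVP//B3LYP-D3(BJ)/ma-def2-SVP (with p functions on hydrogen) in a conductor-like polarizable continuum model of acetonitrile. On the height of this hill, the blind forecast of 12.0 kcal/mol for the barrier in electronic energy above the separated molecules at ωB97M-V/def2-TZVP//B3LYP-D3(BJ)/ma-def2-SVP (with p functions on hydrogen) in a conductor-like polarizable continuum model of acetonitrile lies 1.5 kcal/mol under the calculated value and counts as a hit. The blind forecast of -25.0 kcal/mol for the reaction energy in electronic energy between the separate, relaxed molecules of the two sides at ωB97M-V/def2-TZVP//B3LYP-D3(BJ)/ma-def2-SVP (with p functions on hydrogen) in a conductor-like polarizable continuum model of acetonitrile lies 6.3 kcal/mol over the calculated value.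

The same saddle point can be quoted in other kinds of energy. With the vibrational ground state included, going from electronic energy to electronic energy with zero-point energy at B3LYP-D3(BJ)/ma-def2-SVP (with p functions on hydrogen) in a conductor-like polarizable continuum model of acetonitrile moves the barrier, counted from the separated molecules, by 0.6 kcal/mol, which counts as about the same. The enthalpy of activation is the difference in heat content between the saddle point and the starting molecules, that is, the electronic energy with zero-point and thermal terms added. For this step, going from electronic energy to enthalpy at B3LYP-D3(BJ)/ma-def2-SVP (with p functions on hydrogen) in a conductor-like polarizable continuum model of acetonitrile moves the barrier, counted from the separated molecules, by 0.1 kcal/mol, which counts as about the same. The next kind gives a barrier of 20.3 kcal/mol in free energy (harmonic, 1 atm) above the separated molecules at ωB97M-V/def2-TZVP//B3LYP-D3(BJ)/ma-def2-SVP (with p functions on hydrogen) in a conductor-like polarizable continuum model of acetonitrile. Treating the low modes differently yields a barrier of 21.5 kcal/mol in free energy (low modes after Grimme, 1 atm) above the separated molecules at ωB97M-V/def2-TZVP//B3LYP-D3(BJ)/ma-def2-SVP (with p functions on hydrogen) in a conductor-like polarizable continuum model of acetonitrile. A change of the standard state leads to a barrier of 18.4 kcal/mol in free energy (harmonic, 1 M) above the separated molecules at ωB97M-V/def2-TZVP//B3LYP-D3(BJ)/ma-def2-SVP (with p functions on hydrogen) in a conductor-like polarizable continuum model of acetonitrile, and with both changes the result is a barrier of 19.6 kcal/mol in free energy (low modes after Grimme, 1 M) above the separated molecules at ωB97M-V/def2-TZVP//B3LYP-D3(BJ)/ma-def2-SVP (with p functions on hydrogen) in a conductor-like polarizable continuum model of acetonitrile.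

Finally the geometries are kept and the level is varied: the barrier in electronic energy above the separated molecules in a conductor-like polarizable continuum model of acetonitrile, always with the saddle point and the minima on both sides as optimised at B3LYP-D3(BJ)/ma-def2-SVP (with p functions on hydrogen), comes to 8.6 kcal/mol at B3LYP-D3(BJ)/ma-def2-SVP (with p functions on hydrogen), 7.6 kcal/mol at B3LYP-D3(BJ)/def2-TZVP, 10.0 kcal/mol at PBE0-D3(BJ)/def2-TZVP and 13.5 kcal/mol at ωB97M-V/def2-TZVP.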